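Question: the reactant `C=[C:5](C)[CH:2]([OH:3])[C:9](C(C)C)=[O:4]` can rearrange in two ways; which bonds change in each channel, how far has each come at the saddle point, and how high are the two barriers?

The structures as drawn come first. C2 carries a hydrogen atom, the hydroxyl group made of O3 and H3, and the isopropenyl group, which is attached through C5. Next to C2 stands the carbonyl carbon C9, which is double-bonded to O4 and carries an isopropyl group. C5 itself bears a methyl group and a terminal methylene group.

In both channels the isopropenyl group changes its place of attachment: C2-C5 breaks and C9-C5 forms. In channel 2, with the product `C=[C:5](C)[C:9](C(C)C)([OH:4])[CH:2]=[O:3]`, O3-H3 breaks and O4-H3 forms as well. C2-O3 rises to a double bond and C9-O4 drops to a single bond. The reacting atoms of channel 2 form a ring of six atoms. In channel 1, with the product `C=[C:5](C)[C:9]1(C(C)C)[O:4][CH:2]1O`, the hydroxyl group on C2 stays as it is. C2-O4 forms there, and a three-membered ring of C2, C9 and O4 results. The reacting atoms of channel 1 form a ring of four atoms.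

The forecaster reasoned that the shift of the hydrogen atom between the two oxygen atoms would keep bond making and bond breaking balanced in channel 2. It reasoned that charge would then not have to build up on either oxygen atom. The forecaster thought that the double bond of the migrating group could share electrons with both carbon atoms. For channel 1 the forecaster pictured a compressed arrangement, since a small ring would have to close while the group shifts. It reasoned that C2 would become poor in electrons without the hydrogen shift, and that the electronic demands would be poorly matched. The forecaster expected that channel 2 would have the lower barrier, by a clear gap.

Now the saddle points, beginning with the geometry. For channel 2 the calculation gives lengths of 2.13 Å for C9-C5 and 1.04 Å for O4-H3 and 1.88 Å for C2-C5 and 1.60 Å for O3-H3 at the transition state of channel 2. For channel 1 it gives lengths of 1.63 Å for C9-C5 and 2.25 Å for C2-O4 and 2.15 Å for C2-C5 at the transition state of channel 1. Side by side, C9-C5 at the transition state of channel 2, 2.13 Å, is longer than that bond at the transition state of channel 1, 1.63 Å, and C2-C5 at the transition state of channel 2, 1.88 Å, is shorter than that bond at the transition state of channel 1, 2.15 Å.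

How far each bond has come needs a measure: the bond orders are of Wiberg's kind, in the IAO basis, at B3LYP-D3(BJ)/def2-SVP on the data set's geometries. By this measure O4-H3 stands at 78% of its change in bond order at the transition state of channel 2, and O3-H3 stands at 79% of its change in bond order. For the two carbon-carbon bonds the calculation finds that C2-C5 stands at 50% of its change in bond order, and C9-C5 stands at 33% of its change in bond order. Between hydrogen shift and carbon shift, at the transition state of channel 2, C2-C5 is less advanced than O3-H3. In the other channel C9-C5 stands at 76% of its change in bond order at the transition state of channel 1, C2-C5 stands at 77% of its change in bond order, and C2-O4 stands at 21% of its change in bond order. On the ring closure, C2-C5 is further along than C2-O4 at the transition state of channel 1.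

The energies come next, under one convention: unless something else is named, an energy here is an electronic energy at B3LYP-D3/TZVP in the gas phase, and a barrier is counted from the reactant as the data set optimised it on its own. The energies are the RGD1 data set's own, at B3LYP-D3/TZVP; the set assigned each saddle point to its reaction with a trained classifier and reports no path followed from any of them at a DFT level; bond orders and charges are ours, at B3LYP-D3(BJ)/def2-SVP on the data set's geometries. On the two barriers, the blind forecast that channel 2 would have the lower barrier holds: the barrier in electronic energy at B3LYP-D3/TZVP in the gas phase (above the reactant as the data set optimised it on its own) on channel 2, 49.5 kcal/mol, is lower than that on channel 1, 69.8 kcal/mol. According to the calculation, the barrier in electronic energy at B3LYP-D3/TZVP in the gas phase (above the reactant as the data set optimised it on its own) of channel 2 lies 20.3 kcal/mol below that of channel 1. On the size of that gap, the blind forecast of 10.0 kcal/mol for the gap by which channel 2 would lie below the other, both barriers taken in electronic energy at B3LYP-D3/TZVP in the gas phase (above the reactant as the data set optimised it on its own), came out 10.3 kcal/mol too small. With these numbers, channel 2 is favoured over channel 1, of the channels that the data set holds from this reactant. For the two product sides the calculation finds that the reaction energy in electronic energy at B3LYP-D3/TZVP in the gas phase (between the molecules of the two sides, each as the data set optimised it on its own) on channel 1, 24.6 kcal/mol, is higher than that on channel 2, 8.7 kcal/mol.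

Which C9-C5 distance at the transition state goes with the lower barrier?

In this pair the lower barrier in electronic energy at B3LYP-D3/TZVP in the gas phase goes with the longer C9-C5 distance at the transition state.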